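`CC(=O)[CH:7]=[N+:8]=[N-:6].C1CC[C:5](=[S:9])CC1`

Five atoms, C7, N8, N6, C5 and S9, make up the ring in which the bonds change, and the step as drawn is `CC(=O)[CH:7]=[N+:8]=[N-:6].C1CC[C:5](=[S:9])CC1>>CC(=O)[C@H:7]1[N:8]=[N:6][C:5]2(CCCCC2)[S:9]1`. The step drawn here, read from left to right, is a 1,3-dipolar cycloaddition of a diazo compound to a thiocarbonyl group. Partner A is `CC(=O)[CH:7]=[N+:8]=[N-:6]`, which bears N6, C7 and N8, and partner B is `[S:9]=[C:5]1CCCCC1`, which bears C5 and S9.

What can be read off the drawing, and what cannot? Two bonds form: C7-S9 and N6-C5. C7-N8 drops to a single bond, and S9-C5 drops to a single bond. N8-N6 is drawn double on both sides. C7 carries a hydrogen and an acetyl group, and C5 is joined to two methylene groups of the carbocycle of partner B. The drawing leaves the timing open. Does anything stop between the two ends of the path? Does one new bond run ahead of the other? One definition is needed for these questions: by bond order is meant the Wiberg bond order in the IAO basis, by charge the IAO charge, at B3LYP-D3(BJ)/def2-SVP.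

The path has a single stage, and along the path N6-C5 and C7-S9 change together. Is the structure at the top a saddle point at all? It has a single imaginary frequency of 353i cm-1. How long are the new bonds there? The optimised structure has C7-S9 at 2.46 Å and N6-C5 at 2.12 Å at the transition state. The closed ring has a C7-S9 distance of 1.84 Å at the product end of the path and an N6-C5 distance of 1.47 Å.

Distances alone leave a sceptic asking how far each bond has really come. C7-S9 stands at 35% of its change in bond order at the transition state, and N6-C5 stands at 37% of its change in bond order. At the transition state, N6-C5 and C7-S9 are about equally far along, with a synchronicity of 0.97 at the transition state. What of the bonds that lose order? The same structure has a C7-N8 bond order of 1.30 at the transition state, an S9-C5 bond order of 1.45 and an N8-N6 bond order of 2.25. Where on the path does all this lie? The saddle point is early.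

Energies come next, and they need a convention: the level is ωB97M-V/def2-TZVP//B3LYP-D3(BJ)/def2-SVP in the gas phase, the energies are given in electronic energy and a barrier is counted from the separated molecules, unless something else is named. Which pair of frontier orbitals lies closer? The gap from the HOMO of partner B to the LUMO of partner A at B3LYP-D3(BJ)/def2-SVP, 3.7 eV, is smaller than the gap from the HOMO of partner A to the LUMO of partner B at B3LYP-D3(BJ)/def2-SVP, 5.0 eV. What does it cost to bend each partner into shape? The electronic distortion energy of partner A at B3LYP-D3(BJ)/def2-SVP in the gas phase, 18.7 kcal/mol, is larger than that of partner B, 6.8 kcal/mol. What comes back from the contact between the bent partners? The calculation finds an electronic interaction energy of -20.1 kcal/mol between the two distorted partners at the transition state at B3LYP-D3(BJ)/def2-SVP in the gas phase.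

How high is the climb, and how much does the figure depend on the method? Keeping the structures of the saddle point and of the minima on both sides as B3LYP-D3(BJ)/def2-SVP gave them, the barrier in electronic energy above the separated molecules in the gas phase is 5.5 kcal/mol at B3LYP-D3(BJ)/def2-SVP, 9.2 kcal/mol at M06-2X/6-311+G(d,p), 12.0 kcal/mol at ωB97X-D/6-311+G(d,p), 13.9 kcal/mol at ωB97X-D/def2-TZVP and 10.2 kcal/mol at ωB97M-V/def2-TZVP. Where does the step end? The five-membered ring is reached with a reaction energy of -27.4 kcal/mol at ωB97M-V/def2-TZVP//B3LYP-D3(BJ)/def2-SVP in the gas phase, in electronic energy, between the separate, relaxed molecules of the two sides.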